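What is the barrier of the step below, and what does that word mean when one saddle point can be quoted as several numbers? In the reactant `CO[C@@H:2]([CH2:3][CH:9]=[CH2:6])[C:1](OC)=[CH2:7]`, C2 carries a methoxy group and one hydrogen and is bonded to C1 and to the methylene carbon C3. C1 carries a second methoxy group and is double-bonded to the methylene end C7. C3 is joined to C9, and C9 is double-bonded to the methylene end C6. The product is `CO/[CH:2]=[C:1](/OC)[CH2:7][CH2:6][CH:9]=[CH2:3]`. As drawn, from left to right, this step is a Cope rearrangement. C6-C7 forms and C3-C2 breaks. C9-C3 rises to a double bond, and so does C2-C1. C6-C9 drops to a single bond, and C1-C7 does too. At the transition state the reacting atoms form a ring of six atoms, in a chair.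

The forecaster reasoned that the methoxy group on C1 would stabilize a partial positive charge in the delocalized transition state. It reasoned that the methoxy group on C2 would weaken and polarize the breaking bond. It expected a barrier below that of a bare hydrocarbon from these two oxygens. The forecaster judged that the product would gain a trisubstituted alkene in place of a disubstituted one. It expected a downhill step. It reasoned that two alkoxy groups on one double bond would compete for the same pi system and limit the gain.

Unless something else is named, barriers are counted from the reactant at its lowest located minimum and given in electronic energy, in the gas phase, at ωB97M-V/def2-TZVP//B3LYP-D3(BJ)/def2-SVP. Now the kinds of energy, starting from the bare electronic energy. The calculation gives a barrier of 43.4 kcal/mol at ωB97M-V/def2-TZVP//B3LYP-D3(BJ)/def2-SVP in the gas phase, in electronic energy, above the reactant at its lowest located minimum. The blind forecast of 28.0 kcal/mol for the barrier in electronic energy above the reactant at its lowest located minimum at ωB97M-V/def2-TZVP//B3LYP-D3(BJ)/def2-SVP in the gas phase lies 15.4 kcal/mol under the calculated value. Next in the series comes a barrier of 42.2 kcal/mol at ωB97M-V/def2-TZVP//B3LYP-D3(BJ)/def2-SVP in the gas phase, in electronic energy with zero-point energy, above the reactant at its lowest located minimum. Enthalpy is the next kind, with a barrier of 41.7 kcal/mol at ωB97M-V/def2-TZVP//B3LYP-D3(BJ)/def2-SVP in the gas phase, in enthalpy, above the reactant at its lowest located minimum. The harmonic treatment of free energy yields a barrier of 43.5 kcal/mol at ωB97M-V/def2-TZVP//B3LYP-D3(BJ)/def2-SVP in the gas phase, in free energy (harmonic, 1 atm), above the reactant at its lowest located minimum. Treating the low modes after Grimme leaves a barrier of 43.0 kcal/mol at ωB97M-V/def2-TZVP//B3LYP-D3(BJ)/def2-SVP in the gas phase, in free energy (low modes after Grimme, 1 atm), above the reactant at its lowest located minimum.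

For a dissolved species, the standard state of a free energy is the reference concentration at which that species is taken to be present. On the molar standard state, the harmonic treatment has a barrier of 43.5 kcal/mol at ωB97M-V/def2-TZVP//B3LYP-D3(BJ)/def2-SVP in the gas phase, in free energy (harmonic, 1 M), above the reactant at its lowest located minimum. With the low modes after Grimme on that state, the step shows a barrier of 43.0 kcal/mol at ωB97M-V/def2-TZVP//B3LYP-D3(BJ)/def2-SVP in the gas phase, in free energy (low modes after Grimme, 1 M), above the reactant at its lowest located minimum.

Where does the step lead? The step ends with a reaction energy of 3.8 kcal/mol at B3LYP-D3(BJ)/def2-SVP in the gas phase, in electronic energy, between the minima at the two ends of the path. The calculation then finds a reaction energy of 4.8 kcal/mol at ωB97M-V/def2-TZVP//B3LYP-D3(BJ)/def2-SVP in the gas phase, in electronic energy, between the minima at the two ends of the path. The computed step also has a reaction energy of 3.9 kcal/mol at ωB97M-V/def2-TZVP//B3LYP-D3(BJ)/def2-SVP in the gas phase, in electronic energy, between the reactant and the product, each at its lowest located minimum. The blind forecast of -6.0 kcal/mol for the reaction energy in electronic energy between the reactant and the product, each at its lowest located minimum at ωB97M-V/def2-TZVP//B3LYP-D3(BJ)/def2-SVP in the gas phase lies 9.9 kcal/mol under the calculated value.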